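`Br[C:4](=[CH2:6])[CH:3]=[O:5].C1C[CH:9]=[CH:7]O1>>Br[C:4]1=[CH:3][O:5][C@H:9]2CCO[C@H:7]2[CH2:6]1`

`CC[C:4](=[CH2:6])[CH:3]=[O:5].C1C[CH:9]=[CH:7]O1>>CC[C:4]1=[CH:3][O:5][C@@H:9]2CCO[C@@H:7]2[CH2:6]1`

The two reactions drawn here belong to one class: read from left to right, each is a hetero-Diels-Alder reaction of a heterodiene with an alkene.

A single group separates the two structures: the bromine atom on C4 in the bromo member is an ethyl group in the ethyl member, and every other atom is the same in both drawings. Each reaction has two partners. One is an unsaturated aldehyde, whose chain runs from the terminal methylene carbon C6 through the substituted carbon C4 and the aldehyde carbon C3 to the carbonyl oxygen O5, with double bonds at C6-C4 and C3-O5. The other is a five-membered cyclic enol ether, whose ring double bond is C7-C9, with C7 attached to the ring oxygen. In both members two bonds form, C6-C7 and O5-C9, and no pair of joined atoms comes apart. C6-C4, C3-O5 and C7-C9 each drop to a single bond, and C4-C3 rises to a double bond. The varied group stands on C4, an inner carbon of the chain: C4 is part of neither new bond and stands next to C6, one end of C6-C7. Each product holds a new six-membered ring of O5, C3, C4, C6, C7 and C9, fused at C7-C9 to the five-membered ring, and keeps its group on C4, now doubly bonded to C3.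

No structure is optimised anew for the other kind of energy: geometries and harmonic frequencies are those of B3LYP-D3(BJ)/def2-SVP; two barriers that lie 1.0 kcal/mol or less apart count as too close to call; the barriers are given at B3LYP-D3(BJ)/def2-SVP, in the gas phase, all of them; both members' barriers are counted from the separated molecules; a free energy here means 298.15 K and an ideal gas at 1 atm for every molecule; two freely moving molecules have become one body at the saddle point, which trades translation and rotation for vibration, and the free energy counts this trade where the electronic energy does not. For the bromo member the barrier in electronic energy is 16.5 kcal/mol, for the ethyl member it is 20.9 kcal/mol: the two lie 4.4 kcal/mol apart, and the bromo member has the lower barrier. In free energy, the bromo member has a barrier of 31.4 kcal/mol and the ethyl member one of 35.6 kcal/mol, a gap of 4.2 kcal/mol with the bromo member as the lower. The bromo member's barrier moves by +14.9 kcal/mol from electronic energy to free energy, the ethyl member's by +14.7 kcal/mol: the gap (the ethyl member's barrier less the bromo member's) goes from +4.4 kcal/mol to +4.2 kcal/mol and so moves by 0.2 kcal/mol. Among 110 counted pairs that 138 reactions of the class form, a barrier's move has a median size of 14.5 kcal/mol, a gap's move one of 0.2 kcal/mol, and eight of ten gaps move by no more than 0.4 kcal/mol; counted over the 65 pairs whose gap is called in electronic energy: the same order in free energy in 64, the other order in none, too close to call in 1; this pair is among those counted. For a further pair of this class, the gap in free energy is estimated as the gap in electronic energy, plus or minus 0.4 kcal/mol in eight cases of ten; the barriers themselves move at least twice as far: 14.5 kcal/mol in the median against 0.2 kcal/mol; these numbers are on the change of the kind of energy alone, not on how true the harmonic treatment is. Here the gap moves by 0.2 kcal/mol, which is within the allowance of 0.4 kcal/mol; the pair's order holds: the bromo member has the lower barrier in electronic energy and in free energy.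

How often such an estimate holds was counted on some computed cases of the class; for further cases it may hold less often.

With the geometries unchanged, a better level, ωB97M-V/def2-TZVP, gives electronic barriers of 24.0 kcal/mol for the bromo member and 28.4 kcal/mol for the ethyl member.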